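`C/[CH:9]=[N:8]\N.C[CH2:4][N:3]=[O:7]`

Let me see what sits on the reacting atoms. C9 carries a methyl group and a hydrogen, and it is double-bonded to N8. N8 carries an amino group. N3 is double-bonded to O7 and carries C4. C4 is a methylene carbon with a methyl group on it. The reaction as drawn is `C/[CH:9]=[N:8]\N.C[CH2:4][N:3]=[O:7]>>C[CH:9]([N:8](N)[N:3]=[O:7])[CH2:4]C`.

I read off the changes. C4-C9 forms. N3-N8 forms. C4-N3 breaks. C9-N8 drops to a single bond. All of these bonds run among C4, C9, N8 and N3. N3 ends up on N8 with O7 still on it, and C4 ends up on C9.

What would one expect from the structures alone? The forecaster reasoned that N3 would be strongly electrophilic because the nitrogen-oxygen double bond would pull density from it. The forecaster took N8 to be enriched by the amino group pushing through it, which is probably mistaken, since in a hydrazone that push mainly enriches the carbon, C9. On the forecaster's premise, N8 would reach for N3 with its lone pair, and N3-N8 should largely form first. The forecaster pictured a charge-separated arrangement at that stage, with electrons taken onto O7 and an iminium-like N8. That would make C9 electrophilic. C4-N3 should then break as C4 swings over to C9, and that cleavage should move along with the new carbon-carbon bond. The forecaster concluded that the changes would come in two stages. The transition state should lie on the carbon migration, so it should be late. An alkyl migration through a four-membered arrangement should be costly, and the charge-separated start should itself lie uphill.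

Now I commit to the path and walk it from the reactant end. What follows is electronic energy at B3LYP-D3(BJ)/def2-SVP in the gas phase wherever nothing else is named, with each barrier counted from the complex of the two partners. The bond orders are of Wiberg's kind, in the IAO basis.

I look at C4-C9, N3-N8 and C4-N3 here. At 2% of the stretch of the path in which the bonds change the electronic energy at B3LYP-D3(BJ)/def2-SVP in the gas phase is 19.3 kcal/mol above the complex of the two partners, with C4-C9 at 2.73 Å (bond order 0.01), N3-N8 at 2.39 Å (0.06), C4-N3 at 1.66 Å (0.88).

Where is the transition state? The transition state comes at 44% of the stretch of the path in which the bonds change. The blind forecast that the transition state would be late does not hold: judged by how far the bond changes have come, the transition state is central.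

How high is the saddle? In the calculation I find a 53.5 kcal/mol barrier in electronic energy above the complex of the two partners at B3LYP-D3(BJ)/def2-SVP in the gas phase. Beside it stands a 61.5 kcal/mol barrier in electronic energy above the complex of the two partners at ωB97M-V/def2-TZVP//B3LYP-D3(BJ)/def2-SVP in the gas phase. The blind forecast of 38.0 kcal/mol for the barrier in electronic energy above the complex of the two partners at B3LYP-D3(BJ)/def2-SVP in the gas phase came out 15.5 kcal/mol too low.

Do the bonds change together or one after the other? C4-N3 is half changed at 38% of the stretch of the path in which the bonds change, and N3-N8 is half changed at 63% of that stretch. As to the sequence, the blind forecast that N3-N8 would change before C4-N3 along the path does not hold: along the path N3-N8 lags behind C4-N3. The forecast that the path would run in two stages does not hold: along the path the bonds change in one stage.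

Now I look again at C4-C9, N3-N8 and C4-N3. At 75% of the stretch of the path in which the bonds change the electronic energy at B3LYP-D3(BJ)/def2-SVP in the gas phase is 23.2 kcal/mol above the complex of the two partners, with C4-C9 at 1.71 Å (bond order 0.94), N3-N8 at 1.68 Å (0.80), C4-N3 at 2.38 Å (0.03).

The point at 75% of that stretch is not the path's end: its energy stands 46.5 kcal/mol above the minimum at the product end of the path. The calculation gives a reaction energy in electronic energy between the minima at the two ends of the path at B3LYP-D3(BJ)/def2-SVP in the gas phase that comes to -23.3 kcal/mol.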